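Which bonds have to be made and broken in `CCC[C:4]([C-:2](C(F)(F)F)[N+:9](C)=[CH2:6])=[O:1]>>CCC[C:4]1=[C:2](C(F)(F)F)[N:9](C)[CH2:6][O:1]1`, and what stands at the reacting atoms on each side?

The step drawn here, read from left to right, is a ring closure of an acyl azomethine ylide to a 4-oxazoline.

The bond to be made is C6-O1, between the methylene end and the carbonyl oxygen. No pair of labelled atoms comes apart in the drawing. Among the bonds already present, N9-C6 drops to a single bond, C4-O1 drops to a single bond, and C2-C4 rises to a double bond.

On the left stands an open-chain molecule with two formal charges. C2 carries the negative charge and is bonded to the trifluoromethyl group, to N9 and to C4. N9 carries the positive charge and a methyl group, and its double bond runs to C6, a methylene carbon. C4 is a carbonyl carbon, doubly bonded to O1 and bearing a propyl chain.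

On the right stands a neutral five-membered ring. Its members, in order, are O1, C4, C2, N9 and C6. The ring holds one carbon-carbon double bond, and C6 is a methylene carbon between the uncharged nitrogen N9 and the ring oxygen O1.

Each reaction energy is taken between the reactant and the product, each at its lowest located minimum; one set of geometries, optimised at B3LYP-D3(BJ)/def2-SVP, serves both levels; electronic energies in the gas phase are used throughout. At M06-2X/def2-TZVP this step's reaction energy is -16.7 kcal/mol; at ωB97M-V/def2-TZVP it is -17.5 kcal/mol: the reaction energy shifts by -0.8 kcal/mol. Among the 55 steps counted for this class, the same change of level shifts the reaction energy by -1.2 kcal/mol in the median, by -1.5 kcal/mol to -0.7 kcal/mol in eight of ten; this step, one of those counted, lies inside that span. Given a further step of the class, the class's rule gives that step's reaction energy at ωB97M-V/def2-TZVP as the one at M06-2X/def2-TZVP less 1.2 kcal/mol; 0.5 kcal/mol is the margin, as far as that span reaches from the median; what the margin covers is the shift's spread among the counted steps, not the error of either level. This step by the rule: -16.7 kcal/mol less 1.2 kcal/mol comes to -17.9 kcal/mol; the calculation at ωB97M-V/def2-TZVP has -17.5 kcal/mol, 0.4 kcal/mol away, inside the margin; without the median shift the two values lie 0.8 kcal/mol apart.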